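`C[O:2][C:5]1(C)C[O:7][CH2:9]1`

A methoxy group and a methyl group sit on the same ring carbon, C5, of the oxetane in the step `C[O:2][C:5]1(C)C[O:7][CH2:9]1>>C[O:2][CH2:9][C:5]1(C)C[O:7]1`. In this step two carbon-oxygen bonds form and two carbon-oxygen bonds break; the steps of its class, steps that start from one molecule, taken from two public data sets and computed anew, all share this pattern of bonds between the same elements. The class takes in which changing bonds share an atom and leaves out all else in a structure; in size the members go up to 9 non-hydrogen atoms. The reactant is a saturated four-membered ring of O7, C9, C5 and one unlabelled methylene carbon. Beyond its two groups, C5 is bonded within the ring to C9 and to that unlabelled methylene carbon, and it carries no hydrogen. O2 is the methoxy oxygen, bonded to C5 and to its methyl carbon. C9 is a methylene carbon, bonded to C5 and to the ring oxygen O7. The neighbouring carbons C5 and C9 each bear one of the two oxygens that take part. C5-O2 and C9-O7 break, and C5-O7 and C9-O2 form. At the saddle point the reacting atoms C5, O2, C9 and O7 form a ring of four atoms. New in the product `C[O:2][CH2:9][C:5]1(C)C[O:7]1` is a three-membered oxirane ring of C5, O7 and the unlabelled methylene carbon; C5 now bears O7 in place of O2, and C9, outside this ring, now bears the methoxy oxygen O2. Electronic energies in the gas phase, barriers from the minimum at the reactant end of the path; both levels on geometries from B3LYP-D3(BJ)/def2-SVP. This step's barrier is 84.7 kcal/mol at M06-2X/def2-TZVP and 80.1 kcal/mol at ωB97M-V/def2-TZVP: it moves by -4.6 kcal/mol. For that change the class's median is -5.4 kcal/mol over 127 steps computed alike; eight of ten lie between -6.3 kcal/mol and -3.8 kcal/mol; this step lies inside that span. For a next step of this class computed alike, add the class's median to its barrier at M06-2X/def2-TZVP and allow 1.6 kcal/mol either way for the barrier at ωB97M-V/def2-TZVP: in the class itself that held for eight of ten or more of the steps. Left as it stands, this step's 84.7 kcal/mol at M06-2X/def2-TZVP lies 4.6 kcal/mol from its barrier at ωB97M-V/def2-TZVP; once the median is added the distance is 0.8 kcal/mol (the sum: 79.3 kcal/mol): within the allowance. This step belongs to the 127 steps counted.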